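Let us start from the drawing, with what sits on the reacting atoms. Take `COC(=O)[N-:5][N+:8](C)=[CH2:9]`. N5 carries the formal negative charge and an ester group, a carbonyl with a methoxy group on it. Next to it stands N8, with the formal positive charge and a methyl group, and N8 is double-bonded to C9, a methylene end. Now take `C[C:2](CO)=[CH2:7]`. C2 is the substituted end of the alkene: it carries a methyl group and a hydroxymethyl group. C7, at the other end, is a methylene end as well, with nothing on it but its two hydrogens. Put the two molecules side by side and you see two methylene carbons, C9 and C7, and two atoms with substituents, N5 and C2.

Here is the step as drawn: `COC(=O)[N-:5][N+:8](C)=[CH2:9].C[C:2](CO)=[CH2:7]>>COC(=O)[N:5]1[N:8](C)[CH2:9][CH2:7][C@@:2]1(C)CO`. As drawn, from left to right, this step is a 1,3-dipolar cycloaddition of an azomethine imine to an alkene.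

Read the bonds off that drawing. C9-C7 forms, and N5-C2 forms. C9-N8 drops to a single bond. C7-C2 drops to a single bond. The two nitrogens stay bonded to each other, and the ester group, the methyl groups and the hydroxyl group stay as they are. Both formal charges are gone from the drawn product. That product has a five-membered ring. Walk round it with me: N5, N8, C9, C7, C2, and back to N5. C2 now has four different neighbours, N5, C7, a methyl group and a hydroxymethyl group, and the drawing gives it one fixed configuration. The transition state of this path has the endo shape.

Now walk the path with numbers. Unless something else is named, an energy here is an electronic energy at B3LYP-D3(BJ)/def2-SVP in the gas phase and a barrier is counted from the complex of the two partners. By bond order is meant the Wiberg bond order in the IAO basis, by charge the IAO charge. Keep your eye on the pairs C9 and C7, N5 and C2: 25% into the stretch of the path in which the bonds change, the electronic energy at B3LYP-D3(BJ)/def2-SVP in the gas phase stands at 7.1 kcal/mol above the complex of the two partners; C9-C7 is 2.37 Å long (bond order 0.21), N5-C2 is 2.55 Å long (0.11).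

Where does the transition state lie? The transition state is reached at 37% of the stretch of the path in which the bonds change. How high does it stand? In the calculation the climb comes out as an 8.6 kcal/mol barrier at B3LYP-D3(BJ)/def2-SVP in the gas phase, in electronic energy, above the complex of the two partners, with a 12.9 kcal/mol barrier at ωB97M-V/def2-TZVP//B3LYP-D3(BJ)/def2-SVP in the gas phase, in electronic energy, above the complex of the two partners beside it. Is it early or late? Early or late is judged here by the bond orders: on average the two forming bonds have come 30% of their way at the transition state (early under 40%, late over 60%), which makes it early; the place on the way, in per cent of the stretch, is a second measure. Along the path the bonds change in one stage.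

Back to C9-C7 and N5-C2 for the next look: 98% into the stretch of the path in which the bonds change, the electronic energy at B3LYP-D3(BJ)/def2-SVP in the gas phase stands at 26.8 kcal/mol below the complex of the two partners; C9-C7 is 1.55 Å long (bond order 0.98), N5-C2 is 1.67 Å long (0.83). From the point at 98% of that stretch the energy has 9.2 kcal/mol yet to fall to the minimum at the product end of the path. The calculation gives a -36.0 kcal/mol reaction energy at B3LYP-D3(BJ)/def2-SVP in the gas phase, in electronic energy, between the minima at the two ends of the path.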